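Student: Given `CC(C)C[C:6]1=[CH:4][CH2:3][S:8][CH:2]=[CH:9]1>>CC(C)C/[C:6]([CH:4]=[CH2:3])=[CH:9]/[CH:2]=[S:8]`, how high is the barrier, and what does the transition state look like?

Tutor: Let us take this slowly, and start where a forecaster started, with the structures alone. The forecaster pictured a six-atom ring opening to a chain of three conjugated double bonds. Look at the drawing with that in mind. C3 is the saturated ring carbon, and S8 joins it to C2. S8-C3 breaks, and the ring opens there. C3-C4, C6-C9 and S8-C2 each rise to a double bond, while C4-C6 and C9-C2 drop to single bonds. The step drawn here, read from left to right, is a six-electron ring opening of a 2H-thiopyran, in which the bond from sulfur to the saturated ring carbon breaks, to an open-chain thiocarbonyl compound with a cis middle double bond.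

Now follow the forecaster toward a barrier. The forecaster judged the isobutyl group on C6 a remote bystander, so it reasoned that the ring itself would govern the climb. It reasoned that the long, weak bond from sulfur to carbon should ease the stretching. It thought that the weak pi bond of the thiocarbonyl end should leave the open form mildly uphill. It guessed one figure for the barrier on those thoughts.

The forecaster turned next to the geometry of the saddle point. The forecaster assumed that S8-C3 would stretch by a limited share of its length. It reasoned that the six-electron array would form before that bond was gone. It reasoned that a mildly uphill step and a symmetric-looking array should make the transition state central.

Now we can open the calculation, and one convention comes with it: unless the sentence names something else, read every energy as electronic energy at B3LYP-D3(BJ)/def2-SVP in the gas phase and every barrier as measured from the minimum at the reactant end of the path. For the climb from the ring, the computed answer is a barrier of 22.6 kcal/mol at B3LYP-D3(BJ)/def2-SVP in the gas phase, in electronic energy, above the minimum at the reactant end of the path. The blind forecast of 27.0 kcal/mol for the barrier in electronic energy above the minimum at the reactant end of the path at B3LYP-D3(BJ)/def2-SVP in the gas phase came out 4.4 kcal/mol too high. The open chain `C=C/C(=C\C=S)CC(C)C` comes with a 19.5 kcal/mol reaction energy at B3LYP-D3(BJ)/def2-SVP in the gas phase, in electronic energy, between the minima at the two ends of the path. At this level and between these minima, the step is further uphill than the mild rise the forecaster expected.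

Next, the bond that breaks. The optimised ring `CC(C)C[C:6]1=[CH:4][CH2:3][S:8][CH:2]=[CH:9]1` has S8-C3 at 1.84 Å at the reactant end of the path, and the saddle point has S8-C3 at 2.58 Å at the transition state. The forecast of 2.35 Å for S8-C3 came out 0.23 Å too short.

To describe the other bonds we need one definition: by bond order is meant the Wiberg bond order in the IAO basis, by charge the IAO charge. The breaking bond shows a bond order of 0.32 for S8-C3 at the transition state. Among the other bonds stand a bond order of 1.58 for S8-C2, a bond order of 1.58 for C3-C4 and a bond order of 1.43 for C6-C9. Beside these come a bond order of 1.29 for C4-C6 and a bond order of 1.36 for C9-C2.

Charges at the two ends of the breaking bond complete the picture of the atoms. Sulfur carries 0.18 e on S8 at the reactant end of the path and -0.03 e on S8 at the transition state. The carbon end carries -0.31 e on C3 at the reactant end of the path and -0.21 e on C3 at the transition state.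

What remains is the shape of the path and the place of the saddle point on it. Along the path the bonds change in one stage. S8-C3 stands at 73% of its change in bond order at the transition state. The blind forecast that the transition state would be central does not hold: the saddle point is late. With the geometries unchanged, a better level, ωB97M-V/def2-TZVP, gives this step a barrier of 30.2 kcal/mol and a reaction energy of +24.9 kcal/mol.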